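The bonds to be made and broken carry their atom labels in the reaction as drawn: `C[B:2](C)[C@@H:8]1[CH:5]=[CH:9][CH:3]=[C:1]1C(F)F>>C[B:2](C)[C@:1]1(C(F)F)[CH:8]=[CH:5][CH:9]=[CH:3]1`. The step drawn here, read from left to right, is a [1,5]-sigmatropic shift of a boryl group around a cyclopentadiene ring.

Which bonds at boron change? B2-C1 is the one bond that forms, and B2-C8 is the one bond that breaks. B2 bears two methyl groups on both sides of the arrow. Its third carbon neighbour is C8 in the reactant and C1 in the product.

What surrounds those atoms in the reactant? The reactant `C[B:2](C)[C@@H:8]1[CH:5]=[CH:9][CH:3]=[C:1]1C(F)F` is a cyclopentadiene, and its ring has five carbon atoms. C8 is the saturated ring carbon: it bears one hydrogen and the boron atom B2. C1 is its ring neighbour, an alkene carbon with no hydrogen, and it bears the difluoromethyl group. C3, C9 and C5 complete the ring, each with one hydrogen, and C5 is the other ring neighbour of C8.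

What becomes of the double bonds? The reactant has C1-C3 and C9-C5 as its double bonds, with C3-C9 as the single bond between them. C1-C3 drops to a single bond, and C9-C5 drops to a single bond. C8-C5 rises to a double bond, and C3-C9 rises to a double bond. No bond to hydrogen forms or breaks in this step, and the difluoromethyl group stays on C1.

What is new in the product? In `C[B:2](C)[C:1]1(C(F)F)[CH:8]=[CH:5][CH:9]=[CH:3]1` the saturated ring carbon is C1, which now bears both B2 and the difluoromethyl group, and C8 is an alkene carbon with its hydrogen.

The geometries come from B3LYP-D3(BJ)/def2-SVP; the barriers, electronic energies in the gas phase, count from the reactant at its lowest located minimum. 8.3 kcal/mol at B3LYP-D3(BJ)/def2-SVP, 8.6 kcal/mol at B3LYP-D3(BJ)/def2-TZVP: this step's barrier moves by +0.3 kcal/mol between the two. The 38 steps of its class computed alike show +0.7 kcal/mol in the median for that change, eight of ten between +0.3 kcal/mol and +0.9 kcal/mol: this step lies at the lower edge of that span. For a next step of this class computed alike: add the class's median to the barrier at B3LYP-D3(BJ)/def2-SVP and allow for 0.4 kcal/mol: in eight of ten or more of these steps the sum lay that near the barrier at B3LYP-D3(BJ)/def2-TZVP. For this step too the sum came within the allowance: 9.0 kcal/mol, 0.4 kcal/mol from its barrier at B3LYP-D3(BJ)/def2-TZVP; with nothing added the two barriers lie 0.3 kcal/mol apart; this step is itself among the 38 steps counted.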